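`CO[C:6]#[CH:5].C1CC1O[BH:9]OC1CC1`

C5-B9 forms, C6-H9 forms and B9-H9 breaks in this reaction: `CO[C:6]#[CH:5].C1CC1O[BH:9]OC1CC1>>CO/[CH:6]=[CH:5]/[B:9](OC1CC1)OC1CC1`. As drawn, from left to right, this step is a hydroboration of an alkyne by a free monomeric borane, boron and hydrogen adding to one side over four centres.

The left side holds two molecules. One is a small alkyne with a methoxy group on one of its triple-bonded carbons: the oxygen is attached to C6, while C5 is the terminal carbon and carries a hydrogen of its own. The other is a borane, with H9 attached directly to B9 and two cyclopropyloxy groups joined to that boron through their oxygens. The right side holds a single molecule, an alkenyl boronic ester that is also an enol ether.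

Two bonds form and one breaks. C5-B9 is a new bond, and it joins boron to the terminal carbon of the alkyne. C6-H9 is a new bond as well, and it stands on the carbon that bears the methoxy oxygen. B9-H9 is lost, and H9 has changed its partner from boron to carbon. The C5-C6 triple bond of the alkyne is drawn as a double bond in the product. Across that double bond, the methoxy group and the boron are drawn on opposite sides, which places H9 and B9 on the same side.

A single level serves throughout, B3LYP-D3(BJ)/def2-SVP in the gas phase, for geometries and harmonic frequencies too; throughout this class two molecules become one; for both reaction energies the reactant side's energy is taken off the product side's: a difference between the separate, relaxed molecules of the two sides; each species counts as an ideal gas at 1 atm, 298.15 K. The correction of this step is +16.6 kcal/mol: its reaction energy is -66.1 kcal/mol in electronic energy and -49.5 kcal/mol in free energy. Two molecules end as one, so free motion has turned into vibration: the entropy term alone comes to +12.9 kcal/mol; zero-point energy and thermal enthalpy make up the other +3.7 kcal/mol of the correction. Over all 22,021 computed steps in which two molecules become one, whatever their class, none larger than 28 non-hydrogen atoms, the correction has a median of +18.1 kcal/mol, and four in five lie between +16.1 kcal/mol and +19.7 kcal/mol; without a class to go by, the estimate is the electronic reaction energy plus 18.1 kcal/mol, give or take 2.0 kcal/mol. That margin comes from the classes counted, most of them cycloadditions, and does not hold for every class: many steps that join two molecules add only about 15 kcal/mol. In this one class 104 steps are counted: median correction +15.4 kcal/mol, four fifths of them between +13.8 kcal/mol and +16.6 kcal/mol; this step's own correction lies at the upper end of that range. To estimate the reaction energy in free energy of a further step of this class, add 15.4 kcal/mol to its electronic reaction energy and allow 1.6 kcal/mol, that range's farthest reach from its median; both margins are on the correction between the two kinds of energy, neither on the level's own error. This step by the coarser rule: -48.0 kcal/mol, against -49.5 kcal/mol from the calculation, a gap of 1.5 kcal/mol, inside that rule's margin of 2.0 kcal/mol. With the class's median instead, -66.1 kcal/mol plus 15.4 kcal/mol makes -50.7 kcal/mol, 1.2 kcal/mol away from the computed -49.5 kcal/mol, inside the class's margin of 1.6 kcal/mol; here the class's rule comes nearer.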